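How high is the barrier for this step? I turn to the drawing: `[Cu:4]<-1(<-[P:5](C2CCCCC2)(C2CCCCC2)C2CCCCC2)([B:1]2OCCO2)<-[CH2:3]=[CH:2]1CNc1nc(c(C(c2ccc(OC)cc2)=O)s1)N>>[Cu:4]([C@@H:2]([CH2:3][B:1]1OCCO1)CNc1sc(c(n1)N)C(=O)c1ccc(OC)cc1)<-[P:5](C1CCCCC1)(C1CCCCC1)C1CCCCC1`. The step is an insertion of an alkene into a copper-boron bond that leaves copper on the inner carbon. The ligands of Cu4 at the start include tricyclohexylphosphine and a boryl group. The alkene also sits on Cu4, held side-on through C2 and C3. B1 lies in a five-membered ring with its oxygens. C2 carries a chain ending in an aminothiazole ring with a methoxybenzoyl group. In the drawing C3-B1 forms, and Cu4-B1 and Cu4-C3 break. The source of the structures and energies is OrbMol v2, which is a neural network potential; OrbMol v2 approximates ωB97M-V/def2-TZVPD, and a small network trained at this level on like steps corrected energies and geometries alike. All three points were calculated with paired spins, as a singlet.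

The forecaster saw the drawing, the kind of step, the method and a note on the starting form, and no number. The forecaster reasoned that the alkene already sat side-on on copper, and it counted only the migration in the barrier, with no cost for attaching the alkene. It judged the boryl group a strong donor whose boron kept an empty orbital, only partly filled by the ring oxygens, and it pictured C3, the unhindered end, attacking B1 while C2 stayed on copper. It expected this polar motion to be easy and the barrier low, helped by the small ring on boron. It reasoned that the phosphine stayed a spectator, though its size and the aminomethyl arm on C2 added a little crowding, and it placed the barrier slightly above that of plain ethylene. It expected a fairly early saddle point in a strongly downhill step, with the copper-boron bond stretching only a little and boron already leaning towards C3. It judged that the new carbon-boron and copper-carbon bonds, in a linear alkyl, outweighed the lost copper-boron and pi bonds, with some gain given back to strain and the secondary alkyl and perhaps weak contacts from the amine or carbonyl arm.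

Now I turn to what the calculation found. The measure is gas-phase electronic energy, from the starting minimum. I find a saddle point 9.4 kcal/mol above the start. One initial conformer stands behind the barrier. The guess for the barrier, 10.5 kcal/mol, turned out 1.1 kcal/mol too high. The end lies 19.2 kcal/mol below the start. For end minus start the forecast was -24.0 kcal/mol, 4.8 kcal/mol too low. Cu4-B1 is 2.04 Å at the outset and 2.05 Å at the top. For Cu4-B1 in the transition state the guess came to 2.15 Å, 0.10 Å too long. At the top Cu4-C3 reads 1.98 Å; it is 2.04 Å at the outset and 2.91 Å at the finish. At the finish C3-B1 comes to 1.56 Å. C2-C3 is 1.38 Å at the outset, 1.48 Å at the top and 1.56 Å at the finish. Cu4-C2 runs from 2.12 Å at the outset to 2.02 Å at the top and to 1.97 Å at the finish. Cu4-P5 moves from 2.27 Å through 2.19 Å at the top to 2.23 Å. The saddle-point length of C3-B1 is left out, as the method fixes it less well. The direction of addition was set by the drawing and not found by the calculation, and the direction with Cu4 on C3 is not covered here. No other reactive group of the molecule was tried. The remaining steps of the cycle were left out.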